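A forecaster working blind has the drawn structures of this step and the list of bonds that change, and it has nothing from the calculation: no energy, no distance, no bond order. The reaction as drawn is `CC[C:4](CC)=[O+:6][O-:8].[OH2:2]>>CC[C:4](CC)([O:6][OH:8])[OH:2]`. As drawn, from left to right, this step is a gas-phase addition of the O-H bond of a single water or alcohol molecule across a carbonyl oxide. Partner A is `CC[C:4](CC)=[O+:6][O-:8]`, which bears C4, O6 and O8, and partner B is `[OH2:2]`, which bears H2 and O2.

Partner A carries two ethyl groups on C4, a double bond from C4 to O6, a formal positive charge on O6 and a formal negative charge on the terminal O8. In the product, C4 bears O6, O2 and both ethyl groups, O6 stays linked to O8, and O8 carries the former H2. Two bonds form, C4-O2 and O8-H2, and one breaks, O2-H2, while C4-O6 drops to a single bond.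

The forecaster reasoned that O2 should attack the electrophilic carbon C4 and that H2 should pass to O8. The forecaster argued that the two ethyl groups should donate into C4 and make it less electrophilic. It expected them also to make the approach of partner B to C4 harder. The forecaster thought that a single water molecule should be a poor carrier of the proton. The forecaster concluded that the ethyl effects should raise the barrier. It reasoned that the alkyl groups should push the transition state toward the product side. The forecaster expected the forming carbon-oxygen bond to be advanced but incomplete. It expected O2-H2 to be moderately stretched since the proton should follow the heavy atoms. The forecaster pictured a transition state midway between reactants and product and judged it central.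

The calculation locates a saddle point with a single imaginary frequency of 495i cm-1. The path runs in one stage. The optimised structure there has a C4-O2 distance of 2.04 Å at the transition state. The forecast of 1.90 Å for C4-O2 was 0.14 Å too short, which counts as a hit. The bond that breaks starts from an O2-H2 distance of 0.99 Å at the reactant end of the path and reaches an O2-H2 distance of 1.10 Å at the transition state. The forecast of 1.12 Å for O2-H2 was 0.02 Å too long, which counts as a hit. On the receiving side of the proton, O8-H2 at the transition state, 1.42 Å, is longer than O2-H2, 1.10 Å.

The next question is how far each bond has come. The bond orders are of Wiberg's kind, in the IAO basis and the charges are IAO charges, at B3LYP-D3(BJ)/def2-SVP. The three forming and breaking bonds appear as C4-O2 with a bond order of 0.32 at the transition state, O8-H2 with a bond order of 0.30 and O2-H2 with a bond order of 0.59. The link between C4 and O6, drawn double in partner A, appears as C4-O6 with a bond order of 1.35. On average the three forming and breaking bonds stand at 28% of their change in bond order, and the path has a synchronicity of 0.92 at the transition state. The blind forecast that the transition state would be central does not hold: the saddle point is early.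

The frontier orbitals of the two partners come next: the gap from the HOMO of partner B to the LUMO of partner A at B3LYP-D3(BJ)/def2-SVP, 6.4 eV, is smaller than the gap from the HOMO of partner A to the LUMO of partner B at B3LYP-D3(BJ)/def2-SVP, 7.2 eV. Between the two partners, partner B has given up 0.03 e of charge at the transition state.

Energies close the account. Unless something else is named, an energy here is an electronic energy at ωB97M-V/def2-TZVP on geometries from B3LYP-D3(BJ)/def2-SVP in the gas phase, and a barrier is counted from the complex of the two partners. Reshaping partner A takes 19.0 kcal/mol of electronic energy to distort partner A into its transition-state shape at B3LYP-D3(BJ)/def2-SVP in the gas phase. For partner B the figure is 7.5 kcal/mol of electronic energy to distort partner B into its transition-state shape at B3LYP-D3(BJ)/def2-SVP in the gas phase. Against these stands an electronic interaction energy of -32.7 kcal/mol between the two distorted partners at the transition state at B3LYP-D3(BJ)/def2-SVP in the gas phase. For the whole step the calculation has a reaction energy in electronic energy between the minima at the two ends of the path at ωB97M-V/def2-TZVP//B3LYP-D3(BJ)/def2-SVP in the gas phase that comes to -31.1 kcal/mol. The height of the step comes out as a barrier of 10.7 kcal/mol in electronic energy above the complex of the two partners at ωB97M-V/def2-TZVP//B3LYP-D3(BJ)/def2-SVP in the gas phase. The blind forecast of 14.0 kcal/mol for the barrier in electronic energy above the complex of the two partners at ωB97M-V/def2-TZVP//B3LYP-D3(BJ)/def2-SVP in the gas phase was 3.3 kcal/mol too high.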